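`O=c1o[cH:2][cH:9][cH:6][cH:1]1.C1CC1[CH:5]=[CH2:8]>>O=C1O[C@H:2]2[CH:9]=[CH:6][C@@H:1]1[CH2:8][C@H:5]2C1CC1`
`O=c1o[cH:2][cH:9][cH:6][cH:1]1.c1ccc([CH:5]=[CH2:8])nc1>>O=C1O[C@H:2]2[CH:9]=[CH:6][C@@H:1]1[CH2:8][C@H:5]2c1ccccn1`
One class holds both reactions shown: taken from left to right as drawn, either one is a Diels-Alder reaction of a 2-pyrone with an alkene.

The cyclopropyl member and the 2-pyridyl member start from one and the same pyrone, a six-membered ring of five carbons and one oxygen, with a carbonyl group beside that oxygen. In the pyrone, C1 is the ring carbon bonded to the carbonyl carbon, C2 is the ring carbon bonded to the ring oxygen, and C6 and C9 lie between them. The partner in each reaction is an alkene with a bare methylene end, C8, and a carbon carrying one group, C5. The left-hand side of each reaction holds these two separate molecules. The right-hand side holds one molecule, a bridged lactone: a six-membered carbon ring with the carbonyl carbon and the oxygen of the lactone forming a bridge across it. Two bonds form, C1-C8 and C2-C5. No bond is gone altogether. C8-C5 drops to a single bond, C1-C6 drops to a single bond, and C9-C2 drops to a single bond, while C6-C9 rises to a double bond. The one change between the members is the group on C5: a cyclopropyl group in the cyclopropyl member, and in the 2-pyridyl member a 2-pyridyl group, joined through the ring carbon beside the ring nitrogen. On the left-hand side the group stands directly on the alkene carbon C5, an atom whose bonds change. On the right-hand side it stands on C5 as well. There C5 is bonded to C2, the carbon bearing the ring oxygen, and to C8, the methylene carbon, which is bonded to C1.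

One definition serves both members: right-hand side less left-hand side, taken between the separate, relaxed molecules of the two sides; which member has the lower, that is the more negative, reaction energy is said only for differences above 1.0 kcal/mol; the same structures, those optimised in the gas phase, are used in both media; what is compared throughout is the electronic reaction energy at B3LYP-D3(BJ)/def2-SVP. In the gas phase the cyclopropyl member shows a reaction energy of -25.5 kcal/mol, the 2-pyridyl member one of -23.5 kcal/mol; the difference comes to 2.0 kcal/mol, and the lower value belongs to the cyclopropyl member. The reaction energies in a conductor-like polarizable continuum model of toluene are -25.0 kcal/mol (the cyclopropyl member) and -22.8 kcal/mol (the 2-pyridyl member); the cyclopropyl member's reaction energy is the lower of the two, by 2.2 kcal/mol. The difference, the 2-pyridyl member's reaction energy less the cyclopropyl member's, is what a formal exchange would cost or give: the 2-pyridyl member's reaction forwards together with the cyclopropyl member's backwards. The cyclopropyl member's reaction energy shifts by +0.5 kcal/mol between the gas phase and the conductor-like model of toluene; the 2-pyridyl member's shifts by +0.7 kcal/mol; the difference between the two changes by 0.2 kcal/mol, from +2.0 kcal/mol to +2.2 kcal/mol. The count for this class covers 178 pairs built from 125 reactions: 0.2 kcal/mol is the median size of a difference's change, 0.5 kcal/mol that of a reaction energy's shift; in eight pairs out of ten the change is 0.4 kcal/mol or less; a lower member is named in the gas phase in 124 pairs; in the conductor-like model of toluene that member stays lower in 120, gives way in none, and the call is too close in 4; this pair was itself counted. In the case of one more pair from this class, the difference in the gas phase is kept as the estimate in the conductor-like model of toluene, with 0.4 kcal/mol either way covering eight cases out of ten; in 120 of the 124 ranked pairs the lower member stays the same; single reaction energies are shifted at least twice as much, 0.5 kcal/mol against 0.2 kcal/mol in the median; agreement between the two settings is counted; the accuracy of the continuum model is a separate matter. This pair's own difference changes by 0.2 kcal/mol between the two settings, within the rule's 0.4 kcal/mol; the cyclopropyl member stays the lower member, in the gas phase and in the conductor-like model of toluene.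

How often such an estimate holds was counted on some computed cases of the class; for further cases it may hold less often.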